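Question: how high is the barrier of the step below, and what do its two changing bonds look like at the transition state?

Answer: the step is `[CH2:2](CCC[N:5]1[C@@H](CC(C[C@H]1C(C)(C)C)=O)C(C)(C)C)[Br:4]>>[C@@H]1([N+:5]2([C@@H](CC(=O)C1)C(C)(C)C)CCC[CH2:2]2)C(C)(C)C.[Br-:4]`. The drawing shows a displacement of bromide by an amine of the same chain, which closes a ring.

The reactant holds a six-membered ring with a carbonyl group opposite the ring nitrogen, N5. Each of the two ring carbons bonded to N5 bears a tert-butyl group. N5 also carries an open chain of four carbons, and the terminal carbon of that chain, C2, bears Br4. One bond forms, N5-C2, and one breaks, C2-Br4. The product has a second ring of five members, which shares its nitrogen with the first, and that nitrogen bears a formal positive charge. Bromide stands apart as an anion.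

How long are N5-C2 and C2-Br4 at the saddle point? For comparison, the calculation returns C2-Br4 measuring 1.95 Å in the path's first minimum. The saddle-point geometry shows 1.98 Å for N5-C2 and 2.58 Å for C2-Br4 at the saddle point. The other side of the step shows an N5-C2 separation of 1.53 Å at the product end.

How far has each bond changed at the transition state? In this answer, bond orders are Wiberg's, from GFN2-xTB. The optimised structure carries a bond order of 0.39 for N5-C2 in the transition state and a bond order of 0.49 for C2-Br4.

What does this step cost in energy? Both energies and geometries were obtained with the neural network potential OrbMol v2. For all energies here, the zero is the minimum at the start of the path, with gas-phase free energy (1 atm, 298 K, Grimme's treatment of low modes), where nothing else is named. This step has a 37.8 kcal/mol barrier. For the step as a whole, the calculation reports a reaction energy of 16.1 kcal/mol, between the path's two minima, the products lying together as an ion pair. The barrier comes from one starting conformer. The potential stands in for ωB97M-V in def2-TZVPD. The reaction energy is uphill only because nothing solvates the ions in the gas phase: in a polar solvent such a ring closure runs downhill, to the ammonium salt.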